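Begin at the reactant end of the path, before any bond has started to change. What do you have in front of you? The reaction as drawn is `C[C:6](=O)[O:5]/[CH:8]=[C:9](/c1ccccn1)[C:7](C)=[O:4]>>C[C:6](=O)[O:4]/[C:7](C)=[C:9](/c1ccccn1)[CH:8]=[O:5]`. As drawn, from left to right, this step is a 1,5-shift of an acyl group between the two oxygens of an enol ester of a 1,3-dicarbonyl compound.

Now take the reactant apart, atom by atom. C8 carries one hydrogen and is bonded to O5, and O5 carries the acetyl group, whose carbonyl carbon is C6. Besides O5, C6 bears a methyl group and a further oxygen, unlabelled, joined to it by a double bond. C8 is doubly bonded to C9. What sits on C9? Two things: a pyridine ring, joined through the ring carbon next to its nitrogen, and C7. C7 is a ketone carbon: it bears a methyl group and is doubly bonded to O4. You can read the reactant, then, as an enol ester and a methyl ketone that meet at C9.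

Which bonds have to change to reach the product? Start with the acetyl group. O4-C6 forms, and the ketone oxygen becomes the ester oxygen. O5-C6 breaks, and the acetyl group parts from O5. That makes one bond formed and one broken. Four more bonds change their order along the chain that links the two oxygens. C8-O5 rises to a double bond. C9-C8 drops to a single bond. C7-C9 rises to a double bond. O4-C7 drops to a single bond.

And what stands at the product end? You now have an enol ester built on C7, which keeps its methyl group, and an aldehyde built on C8, which keeps its hydrogen. C9 holds the pyridine ring at both ends of the path. The acetyl group, with its methyl group and its unlabelled oxygen, comes through unchanged apart from its partner: O5 on the left of the arrow, O4 on the right. Where on the path between these two structures does the saddle point stand?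

Counted from the minimum at the reactant end of the path, the energies are electronic, at B3LYP-D3(BJ)/def2-SVP in the gas phase; how far a bond has come is measured by the share made of its change in Wiberg bond order from end to end of the path. 11.6 kcal/mol is the barrier, +0.5 kcal/mol the reaction energy. The saddle point in numbers: O4-C6 1.74 Å (bond order 0.47) and O5-C6 1.76 Å (bond order 0.45). The 175 steps of its class, computed alike, have a median of 50% for how far the two forming and breaking bonds have come at the saddle point, and eight of ten lie between 49% and 51%; here it is 50% on the mean: this step lies at that median. Cut in two at their median reaction energy, +0.3 kcal/mol, these steps stand so: the half with the lower reaction energies has its saddle points at a median of 50%, the other half at 50%: within a point of each other: in this class the two halves do not part; this step is of the half with the higher reaction energies. Beside two other classes computed alike, from the most downhill on, each with its median reaction energy and the median of how far the bonds have come at its saddle points: 47 steps of the kind a 1,3-dipolar cycloaddition of a nitrile ylide to an alkyne: -91.4 kcal/mol, 16%; 162 steps of the kind a [3,3]-sigmatropic rearrangement of an allylic cyanate or thiocyanate to an isocyanate or isothiocyanate: -29.8 kcal/mol, 38%; this step's own class, 175 steps: +0.3 kcal/mol, 50%. A next step of this step's class has one point to allow for around the class's median: eight of ten or more of its steps keep within that.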